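`CN(C)[C:7](=[S:9])[O:4][CH2:1]/[CH:5]=[CH:6]/c1ccco1`

I start with the groups around the reacting atoms. C7 carries a dimethylamino group, and it is bonded to both S9 and O4. S9 is the doubly bonded atom on C7. O4 links C7 to the methylene carbon C1. C1 is joined to C5, C5 is double-bonded to C6, and C6 carries a furan ring. The reaction as drawn is `CN(C)[C:7](=[S:9])[O:4][CH2:1]/[CH:5]=[CH:6]/c1ccco1>>CN(C)[C:7]([S:9][C@H:6](c1ccco1)[CH:5]=[CH2:1])=[O:4]`. Now I read the changes off the two sides. S9-C6 forms. O4-C1 breaks. C7-O4 rises to a double bond, and S9-C7 drops to a single bond. C1-C5 rises to a double bond, and C5-C6 drops to a single bond. The methylene end becomes a terminal alkene carbon, and the furan ring stays on C6, which now holds sulfur. As drawn, from left to right, this step is a [3,3] rearrangement of an O-allylic thiono compound to the S-allylic thiolo compound, drawn as one step. I count the atoms S9, C7, O4, C1, C5 and C6, and they close a ring of six. In the calculation, the saddle point has these atoms in a chair.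

This one saddle point can be quoted as several barriers. How high is it above the reactant? What becomes of that height when the same structures meet another level? Where does the step end? I fix the convention now. Unless something else is named, an energy here is an electronic energy at ωB97M-V/def2-TZVP on geometries from B3LYP-D3(BJ)/def2-SVP in the gas phase and a barrier is counted from the reactant at its lowest located minimum. On that footing, the step faces a 33.9 kcal/mol barrier above the reactant at its lowest located minimum, in electronic energy at ωB97M-V/def2-TZVP//B3LYP-D3(BJ)/def2-SVP in the gas phase.

Next I keep the geometries and change only the level. One set of structures, the saddle point and the minima on both sides as optimised at B3LYP-D3(BJ)/def2-SVP, gives a barrier in electronic energy above the reactant at its lowest located minimum in the gas phase of 27.2 kcal/mol at B3LYP-D3(BJ)/def2-SVP, 35.0 kcal/mol at M06-2X/6-311+G(d,p), 31.4 kcal/mol at PBE0-D3(BJ)/def2-SVP, 29.8 kcal/mol at PBE0-D3(BJ)/def2-TZVP and 33.9 kcal/mol at ωB97M-V/def2-TZVP. I take the level of the geometries as my yardstick and go through the shifts one at a time. With B3LYP-D3(BJ)/def2-SVP as the reference, PBE0-D3(BJ)/def2-SVP//B3LYP-D3(BJ)/def2-SVP gives a barrier, counted from the reactant at its lowest located minimum, that is 4.2 kcal/mol higher, in electronic energy in the gas phase. I stay with the same functional family for the next one. With B3LYP-D3(BJ)/def2-SVP as the reference, PBE0-D3(BJ)/def2-TZVP//B3LYP-D3(BJ)/def2-SVP gives a barrier, counted from the reactant at its lowest located minimum, that is 2.6 kcal/mol higher, in electronic energy in the gas phase. One more level remains on my list. With B3LYP-D3(BJ)/def2-SVP as the reference, M06-2X/6-311+G(d,p)//B3LYP-D3(BJ)/def2-SVP gives a barrier, counted from the reactant at its lowest located minimum, that is 7.8 kcal/mol higher, in electronic energy in the gas phase.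

Now I go to the far end of the path, at the product minimum. The step has a reaction energy of -8.2 kcal/mol between the minima at the two ends of the path, in electronic energy at ωB97M-V/def2-TZVP//B3LYP-D3(BJ)/def2-SVP in the gas phase. The same path shows a reaction energy of -4.7 kcal/mol between the minima at the two ends of the path, in electronic energy at B3LYP-D3(BJ)/def2-SVP in the gas phase.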